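How high is the barrier when the saturated ring of this compound starts to fold? Here is the molecule: `O=c1[nH]c([CH2:4][CH:1]2[CH2:6][CH2:5][C:3]([F:7])([F:9])[CH2:2][CH2:8]2)cc(O)c1-c1ccccc1`. A neural network potential named OrbMol v2 yielded structures and energies. The left half is a pyridone ring with a phenyl group on the carbon beside the carbonyl and a hydroxyl group on the next carbon along. The ring carbon bonded to the ring nitrogen carries the methylene C4, and C4 leads to C1 of the ring that concerns us, C1-C8-C2-C3-C5-C6. F7 and F9 both sit on C3, across the ring from C1. What happens here is a cyclohexane ring leaving its chair. Which way do C4, F7 and F9 point at the start, is that starting chair the lower one, and what shape does the ring reach? The potential stands in for ωB97M-V in def2-TZVPD. The chair is the one in which C4 on C1 is equatorial, F9 on C3 is axial and F7 on C3 is equatorial. Whether this chair is the lower of the two was not computed. The two minima are a chair and a twist-boat. The total pucker of the ring reads 0.58 Å in the transition state, against 0.56 Å in the chair and 0.75 Å in the twist-boat. How much does the fold cost? The scale is gas-phase electronic energy, from the first minimum. The ring crosses a barrier of 10.6 kcal/mol. The barrier is that of a single initial conformer. The step ends 5.9 kcal/mol above its start. From the twist-boat, the ring faces a return barrier of 4.7 kcal/mol. The inverted chair lies beyond this step and was not computed.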